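Two bonds change in `COCC[S:1]C.C1CC1[CH2:7][Br:9]>>COCC[S@@+:1](C)[CH2:7]C1CC1.[Br-:9]`: S1-C7 forms and C7-Br9 breaks. As drawn, from left to right, this step is a bimolecular alkylation of a sulfide by an alkyl halide to a sulfonium salt. The sulfide `COCC[S:1]C` is an open chain: its sulfur carries a methyl group on one side and, on the other, a two-carbon link that ends in a methoxy group. The alkyl halide `[Br:9][CH2:7]C1CC1` carries a three-membered carbon ring. In this molecule the methylene carbon C7 stands between that ring and Br9. On the product side, S1 holds three carbon substituents and a positive formal charge in `COCC[S@@+](C)CC1CC1`, and Br9 appears as the anion `[Br-]`. Two neutral molecules have thus become a pair of ions. How high is the saddle point between these two ends? Which number does the word barrier stand for once the kind of energy changes, and how far does it move with each change? Where does the step lead?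

A starting point needs a convention: energies are given in electronic energy at ωB97M-V/def2-TZVP//B3LYP-D3(BJ)/ma-def2-SVP (with p functions on hydrogen) in a conductor-like polarizable continuum model of acetonitrile, unless something else is named, and a barrier is counted from the separated molecules; the geometries were optimised in that medium too. On that footing the saddle point has a 15.5 kcal/mol barrier in electronic energy above the separated molecules at ωB97M-V/def2-TZVP//B3LYP-D3(BJ)/ma-def2-SVP (with p functions on hydrogen) in a conductor-like polarizable continuum model of acetonitrile. Zero-point vibrations enter next, and the calculation has a 15.4 kcal/mol barrier in electronic energy with zero-point energy above the separated molecules at ωB97M-V/def2-TZVP//B3LYP-D3(BJ)/ma-def2-SVP (with p functions on hydrogen) in a conductor-like polarizable continuum model of acetonitrile. Going from electronic energy to electronic energy with zero-point energy at B3LYP-D3(BJ)/ma-def2-SVP (with p functions on hydrogen) in a conductor-like polarizable continuum model of acetonitrile moves the barrier, counted from the separated molecules, by 0.1 kcal/mol, which counts as about the same.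

The enthalpy of activation is the heat content of the saddle point relative to the separated molecules: electronic energy with the zero-point and thermal terms and the pressure-volume term. For this step the computed value is a 15.8 kcal/mol barrier in enthalpy above the separated molecules at ωB97M-V/def2-TZVP//B3LYP-D3(BJ)/ma-def2-SVP (with p functions on hydrogen) in a conductor-like polarizable continuum model of acetonitrile. Going from electronic energy to enthalpy at B3LYP-D3(BJ)/ma-def2-SVP (with p functions on hydrogen) in a conductor-like polarizable continuum model of acetonitrile moves the barrier, counted from the separated molecules, by 0.3 kcal/mol, which counts as about the same.

Free energy is the next kind of energy. With harmonic vibrations, the same saddle point has a 26.1 kcal/mol barrier in free energy (harmonic, 1 atm) above the separated molecules at ωB97M-V/def2-TZVP//B3LYP-D3(BJ)/ma-def2-SVP (with p functions on hydrogen) in a conductor-like polarizable continuum model of acetonitrile. Going from electronic energy to free energy (harmonic, 1 atm) at B3LYP-D3(BJ)/ma-def2-SVP (with p functions on hydrogen) in a conductor-like polarizable continuum model of acetonitrile raises the barrier, counted from the separated molecules, by 10.6 kcal/mol. The treatment of the low modes is a further choice, and the calculation then arrives at a 27.8 kcal/mol barrier in free energy (low modes after Grimme, 1 atm) above the separated molecules at ωB97M-V/def2-TZVP//B3LYP-D3(BJ)/ma-def2-SVP (with p functions on hydrogen) in a conductor-like polarizable continuum model of acetonitrile. The standard state remains. Harmonic vibrations in the molar standard state give a 24.2 kcal/mol barrier in free energy (harmonic, 1 M) above the separated molecules at ωB97M-V/def2-TZVP//B3LYP-D3(BJ)/ma-def2-SVP (with p functions on hydrogen) in a conductor-like polarizable continuum model of acetonitrile. The Grimme treatment in that state gives a 25.9 kcal/mol barrier in free energy (low modes after Grimme, 1 M) above the separated molecules at ωB97M-V/def2-TZVP//B3LYP-D3(BJ)/ma-def2-SVP (with p functions on hydrogen) in a conductor-like polarizable continuum model of acetonitrile.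

Now the product end of the step. The step has a reaction energy of -11.1 kcal/mol in electronic energy between the minima at the two ends of the path at ωB97M-V/def2-TZVP//B3LYP-D3(BJ)/ma-def2-SVP (with p functions on hydrogen) in a conductor-like polarizable continuum model of acetonitrile. The path has a reaction energy of -11.0 kcal/mol in electronic energy between the minima at the two ends of the path at B3LYP-D3(BJ)/ma-def2-SVP (with p functions on hydrogen) in a conductor-like polarizable continuum model of acetonitrile.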